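A forecaster could see the drawn structures, the two bonds that change, the level and the medium; it could see no number of the calculation. Drawn as one step, the reaction is `[H]/N=C(/N)[NH:4][O:9][CH2:6]C>>[H]/N=C(/N)[N@H+:4]([O-:9])[CH2:6]C`. In the reactant the ethyl group is attached through C6 to O9, and O9 is bonded to N4. N4 carries one hydrogen and a central carbon that bears two further nitrogens. C6-O9 breaks and C6-N4 forms, while the bond between the nitrogen and the oxygen stays in place. In the product N4 carries a formal positive charge and O9 a formal negative charge.

The forecaster pictured a shift of the ethyl group from oxygen to nitrogen, with C6 bridging N4 and O9. It reasoned that the step would run uphill from a neutral ether to a charge-separated oxide. The forecaster argued that the barrier would have to exceed the energy of that climb. It reasoned, mistakenly, that the positive charge on N4 would spread over the three nitrogens and would ease the cost of the product; in fact N4 is a saturated, ammonium-type nitrogen there and cannot share its charge by resonance. The forecaster thought that a primary alkyl group moving with its bonding pair to a nitrogen with a lone pair would still be electronically disfavoured; it was mistaken about the bonding pair, which formally stays on O9 while the lone pair of N4 makes the new bond. It also reasoned that the migrating carbon would have to pass through a pentacoordinate-like geometry. The forecaster concluded that these costs would outweigh the supposed relief from the three nitrogens, and it guessed a single figure for the barrier.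

For the geometry, the forecaster reasoned that an uphill step should have a transition state resembling the product. The carbon-nitrogen contact should then be fairly short and the carbon-oxygen bond should be stretched. The forecaster assumed that both partial bonds would share C6, and it guessed a length for each, short of dissociation. The forecaster concluded that the transition state would be late.

The calculation can now be taken item by item, and it speaks only to this one step. In the computed profile, the path runs in one stage. Energies need a convention first. Unless something else is named, an energy here is an electronic energy at ωB97M-V/def2-TZVP on geometries from B3LYP-D3(BJ)/def2-SVP in the gas phase, and a barrier is counted from the minimum at the reactant end of the path. The calculation assigns the step a reaction energy of 16.2 kcal/mol in electronic energy between the minima at the two ends of the path at ωB97M-V/def2-TZVP//B3LYP-D3(BJ)/def2-SVP in the gas phase.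

Now the climb. The barrier in electronic energy above the minimum at the reactant end of the path in the gas phase, always with the saddle point and the minima on both sides as optimised at B3LYP-D3(BJ)/def2-SVP, comes to 75.3 kcal/mol at B3LYP-D3(BJ)/def2-SVP, 77.3 kcal/mol at M06-2X/def2-TZVP and 74.7 kcal/mol at ωB97M-V/def2-TZVP. The blind forecast of 55.0 kcal/mol for the barrier in electronic energy above the minimum at the reactant end of the path at ωB97M-V/def2-TZVP//B3LYP-D3(BJ)/def2-SVP in the gas phase lies 19.7 kcal/mol under the calculated value.

The geometry comes next, bond by bond. The new bond settles at C6-N4 at 1.51 Å at the product end of the path. On the way there the optimised structure has C6-N4 at 1.88 Å at the transition state. The forecast of 1.95 Å for C6-N4 is 0.07 Å longer than the calculated value and counts as a hit. On the oxygen side the calculation has C6-O9 at 1.43 Å at the reactant end of the path. The optimised structure then has C6-O9 at 1.92 Å at the transition state. The forecast of 1.90 Å for C6-O9 is 0.02 Å shorter than the calculated value and counts as a hit.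

Lengths alone leave open how the electrons are shared, and two further quantities address that. Bond orders are Wiberg bond orders in the IAO basis and charges are IAO charges, at B3LYP-D3(BJ)/def2-SVP. On the nitrogen the calculation has N4 with a charge of -0.22 e at the reactant end of the path and N4 with a charge of -0.12 e at the transition state. The migrating carbon appears with C6 with a charge of -0.02 e at the reactant end of the path and C6 with a charge of 0.02 e at the transition state. The oxygen appears with O9 with a charge of -0.32 e at the reactant end of the path and O9 with a charge of -0.57 e at the transition state. For the two partial bonds the calculation gives C6-N4 with a bond order of 0.43 and C6-O9 with a bond order of 0.36. Expressed as progress, C6-N4 stands at 47% of its change in bond order, and C6-O9 stands at 67% of its change in bond order. The two forming and breaking bonds have made 57% of their change in bond order on average, and the step has a synchronicity of 0.83 at the transition state.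

Now the position along the path. The blind forecast that the transition state would be late does not hold: the transition state is central.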